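Take the reaction on the board: `O=C1CC[N+:7](=[CH2:9])[N-:3]1.C/[CH:1]=[CH:5]\CC#N>>C[C@@H:1]1[CH2:9][N:7]2CCC(=O)[N:3]2[C@@H:5]1CC#N`. What catches the eye of somebody who has only this drawing? The forecaster reasoned that the cyano group would sit too far from the double bond to conjugate with it, and it judged the alkene essentially unactivated.

Let us read the drawing properly before going on with that thought. As drawn, from left to right, this step is a 1,3-dipolar cycloaddition of an azomethine imine to an alkene. Partner A is `[CH2:9]=[N+:7]1CCC(=O)[N-:3]1`, which bears N3, N7 and C9, and partner B is `C/[CH:1]=[CH:5]\CC#N`, which bears C1 and C5. Now find the atoms. C9 is the methylene carbon on N7, and N3 is the ring nitrogen next to the carbonyl carbon. On the alkene, C1 carries the methyl group and C5 carries the cyanomethyl group. What must change? C9-C1 forms and N3-C5 forms, and these are the two new bonds. In the drawn product, C9-N7 drops to a single bond, and C1-C5 drops to a single bond as well.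

How high would the climb be, going by the structures alone? The orbital match should be only moderate for an alkene of this kind, and the intrinsic barrier should stand above that of an electron-poor alkene. Bringing two molecules together would also cost translational and rotational entropy, and the forecaster expected that cost to add to the free-energy barrier. The forecaster reasoned from these two costs to a definite figure.

How close would the reacting ends get at the saddle point? The forecaster pictured C9 as the softer end of the dipole, and it expected the tighter contact at C9-C1. N3 was thought to be less polarizable, and the forecaster expected N3-C5 to stay the looser contact. And where on the path would the saddle point lie? The forecaster judged the new ring to be only partly formed there and concluded that the transition state would sit centrally.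

Now to the calculation, and keep your eye on one item at a time. The path has a single stage, and the transition state on it is exo. Begin with the carbon-carbon contact: the optimised structure has a C9-C1 distance of 2.18 Å at the transition state; the forecast of 2.20 Å for C9-C1 was 0.02 Å too long, which counts as a hit. Turn to the contact between nitrogen and carbon, and you find an N3-C5 distance of 2.26 Å. The forecast of 2.38 Å for N3-C5 was 0.12 Å too long, which counts as a hit. For scale, the path finishes with a C9-C1 distance of 1.54 Å at the product end of the path and an N3-C5 distance of 1.45 Å.

Distances are one ruler, and bond orders are another. Before you use that second ruler, note that bond orders are Wiberg bond orders in the IAO basis and charges are IAO charges, at B3LYP-D3(BJ)/def2-SVP. The new bonds stand at a bond order of 0.39 for C9-C1 at the transition state and a bond order of 0.28 for N3-C5. On the old side you read a bond order of 1.37 for C9-N7 and a bond order of 1.51 for C1-C5. How far has each new bond come? C9-C1 has made 39% of its change in bond order, and N3-C5 has made 28% of its change in bond order. The two forming bonds have made 34% of their change in bond order on average. Where, then, does that place the saddle point? The blind forecast that the transition state would be central does not hold: the transition state is early.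

How much charge has passed between the partners at that point? You find a net charge of -0.01 e on partner A at the transition state and a net charge of 0.01 e on partner B at the transition state.

Now the energies, and the convention comes along with them: the level is ωB97M-V/def2-TZVP//B3LYP-D3(BJ)/def2-SVP in the gas phase, the energies are given in free energy (harmonic, 1 M) and a barrier is counted from the separated molecules, unless something else is named. Start with the frontier orbitals. Partner A brings the HOMO of partner A at -6.2 eV at B3LYP-D3(BJ)/def2-SVP and the LUMO of partner A at -1.7 eV at B3LYP-D3(BJ)/def2-SVP. Partner B brings the HOMO of partner B at -7.4 eV at B3LYP-D3(BJ)/def2-SVP and the LUMO of partner B at -0.2 eV at B3LYP-D3(BJ)/def2-SVP. Which pairing lies closer? The gap from the HOMO of partner B to the LUMO of partner A at B3LYP-D3(BJ)/def2-SVP, 5.7 eV, is smaller than the gap from the HOMO of partner A to the LUMO of partner B at B3LYP-D3(BJ)/def2-SVP, 6.0 eV.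

What does it cost to bend each partner into shape? The electronic distortion energy of partner A at B3LYP-D3(BJ)/def2-SVP in the gas phase, 13.9 kcal/mol, is larger than that of partner B, 8.5 kcal/mol. Against that cost stands an electronic interaction energy of -20.2 kcal/mol between the two distorted partners at the transition state at B3LYP-D3(BJ)/def2-SVP in the gas phase. The 13.9 kcal/mol of electronic energy to distort partner A, the 8.5 kcal/mol of electronic energy to distort partner B and the electronic interaction energy of -20.2 kcal/mol between them add up to the barrier of 2.2 kcal/mol in electronic energy above the separated molecules at B3LYP-D3(BJ)/def2-SVP in the gas phase.

What about the step as a whole? It comes with a reaction energy that comes to -29.4 kcal/mol between the separate, relaxed molecules of the two sides, in free energy (harmonic, 1 M) at ωB97M-V/def2-TZVP//B3LYP-D3(BJ)/def2-SVP in the gas phase.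

That leaves the question we started with: how high is the climb in free energy? The calculation gives a barrier of 21.1 kcal/mol above the separated molecules, in free energy (harmonic, 1 M) at ωB97M-V/def2-TZVP//B3LYP-D3(BJ)/def2-SVP in the gas phase. The blind forecast of 29.0 kcal/mol for the barrier in free energy (harmonic, 1 M) above the separated molecules at ωB97M-V/def2-TZVP//B3LYP-D3(BJ)/def2-SVP in the gas phase was 7.9 kcal/mol too high.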